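Notes to self on the rearrangement of `CC(=O)OOC(N)=O` into `CC(=O)OC1(N)OO1`. On seeing the structures, the forecaster thought of an acyl migration joined to a ring closure. In labels the whole change is `C[C:8](=O)[O:1]O[C:5](N)=[O:6]>>C[C:8](=O)[O:6][C:5]1(N)O[O:1]1`. The acetyl carbon C8 starts on the peroxide oxygen O1 and ends on O6, the carbonyl oxygen of the carbamate end. C8-O1 breaks, C8-O6 forms, and C5-O1 forms. The product is a three-membered ring holding C5 and both peroxide oxygens. C5 also carries the amino group and the acetoxy group.

The forecast, retold briefly. The forecaster reasoned that the reactant keeps both carbonyl groups in full conjugation. It reasoned that the product gives up the conjugation of the carbamate and has to build a small peroxide ring. The forecaster concluded that the step should cost energy, and that the transition state should therefore lie late. The forecaster thought the amino group would make O6 a stronger nucleophile toward C8, and that it would steady positive character growing on C5. It reasoned that this help should take something off the barrier, but that twisting the acyl group out of conjugation and closing the ring would stay costly. For the two new bonds the forecaster expected acyl transfer to O6 to be the more advanced event, so it guessed C8-O6 to be the shorter of the two at the saddle point.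

Now the calculation, geometry before energy. The reacting atoms O1, C8, O6 and C5 form a ring of four atoms at the transition state, and the path runs in one stage. The optimised saddle point has C5-O1 measuring 1.94 Å at the transition state. The forecast of 1.85 Å for C5-O1 was 0.09 Å too short, which counts as a hit. The acyl-transfer contact comes next, with C8-O6 measuring 1.50 Å. On this second distance, the forecast of 1.75 Å for C8-O6 was 0.25 Å too long. For reference, the bond being given up starts as C8-O1 measuring 1.38 Å at the reactant end of the path and stands as C8-O1 measuring 2.29 Å at the transition state.

How far has each bond come? A convention for later reading: charges are IAO charges and bond orders are Wiberg bond orders in the IAO basis, at B3LYP-D3(BJ)/def2-SVP. By that count C5-O1 has covered 24% of the way to its product bond order at the transition state, while C8-O6 has covered 74% of the way to its product bond order. For the breaking bond, C8-O1 has covered 87% of the way to its product bond order. Across the set, on average the three forming and breaking bonds stand at 62% of their change in bond order. As to where the saddle point sits on the path, the blind forecast that the transition state would be late holds: the transition state is late.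

One more thing worth keeping is the motion over the top. The saddle point carries a single imaginary frequency of 291i cm-1, and C5-O1 makes up 63% of the stretching of the three forming and breaking bonds in the imaginary mode.

The oxygen set free from C8 is worth a look in the charges: the calculation has O1 with a charge of -0.17 e at the reactant end of the path and O1 with a charge of -0.46 e at the transition state.

Last the energies, and the convention for them: energies are given in electronic energy at ωB97M-V/def2-TZVP//B3LYP-D3(BJ)/def2-SVP in the gas phase, unless something else is named, and a barrier is counted from the minimum at the reactant end of the path. The two ends of the path are separated by a 29.3 kcal/mol reaction energy in electronic energy between the minima at the two ends of the path at ωB97M-V/def2-TZVP//B3LYP-D3(BJ)/def2-SVP in the gas phase. A cross-check at another functional yields a barrier in electronic energy above the minimum at the reactant end of the path at M06-2X/def2-TZVP//B3LYP-D3(BJ)/def2-SVP in the gas phase that comes to 55.2 kcal/mol. The height that I want to remember is a barrier in electronic energy above the minimum at the reactant end of the path at ωB97M-V/def2-TZVP//B3LYP-D3(BJ)/def2-SVP in the gas phase that comes to 52.5 kcal/mol. For that height, the blind forecast of 48.0 kcal/mol for the barrier in electronic energy above the minimum at the reactant end of the path at ωB97M-V/def2-TZVP//B3LYP-D3(BJ)/def2-SVP in the gas phase was 4.5 kcal/mol too low.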